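Bonds to make and break in `O=CC[C@:2]1([Cl:7])[N:4]=[N:3]1>>O=CC[C:2][Cl:7].[N:4]#[N:3]`: none to make, two to break, C2-N4 and C2-N3. The step drawn here, read from left to right, is a loss of dinitrogen from a diazirine to a carbene. The reactant on the left is a single molecule built on a three-membered ring of one carbon and two nitrogens, with a double bond between the nitrogens. C2 is the ring carbon, and N3 and N4 are the ring nitrogens. Cl7 sits on C2, and so does a side chain: a methylene group carrying an aldehyde group at its other end. With C2-N4 and C2-N3 gone, the ring is gone too, and the two nitrogens form a separate molecule, dinitrogen, `[N:4]#[N:3]`, in which N4-N3 is drawn as a triple bond where the reactant has it double. C2 is the carbene centre of the other product, `O=CC[C:2][Cl:7]`, drawn with no formal charge.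

Everything here is at B3LYP-D3(BJ)/def2-SVP in the gas phase, the geometries and harmonic frequencies too; for both reaction energies the reactant side's energy is taken off the product side's: a difference between the separate, relaxed molecules of the two sides; in this class one molecule becomes two; each species counts as an ideal gas at 1 atm, 298.15 K. A correction of -13.9 kcal/mol leads from this step's reaction energy of 14.6 kcal/mol in electronic energy to 0.7 kcal/mol in free energy. The entropy term alone comes to -11.3 kcal/mol: two molecules move and turn freely where one did, and what was vibration is now free motion; zero-point energy and thermal enthalpy make up the other -2.6 kcal/mol of the correction. Taking every class together, over 8,144 computed steps in which one molecule becomes two, none larger than 24 non-hydrogen atoms, -15.1 kcal/mol is the median correction, and from -17.1 kcal/mol to -13.3 kcal/mol lie four in five; where no class is known, take 15.1 kcal/mol off the electronic reaction energy and keep a margin of 2.0 kcal/mol. That margin comes from the steps counted, most of which lose a small molecule, and does not hold for every class: many steps that split a molecule take off about 18 kcal/mol. The 107 steps counted for this class have their median correction at -14.3 kcal/mol, and four in five of the corrections lie between -14.8 kcal/mol and -12.9 kcal/mol; this step's own correction lies inside that range. The finer rule puts the reaction energy in free energy of a further step of the class at its electronic reaction energy less 14.3 kcal/mol, margin 1.4 kcal/mol, as far as that range reaches from the median; it is the correction's spread that the margin measures: how accurate the reaction energy is at this level is another matter. On this step, by the count of molecules alone, 14.6 kcal/mol less 15.1 kcal/mol gives -0.5 kcal/mol, 1.2 kcal/mol from the computed 0.7 kcal/mol: inside the count's margin of 2.0 kcal/mol. By the class's median, 14.6 kcal/mol less 14.3 kcal/mol, the estimate for this step is 0.3 kcal/mol: a gap of 0.4 kcal/mol to the computed 0.7 kcal/mol, inside the class's margin of 1.4 kcal/mol; on this step the class's rule is the closer of the two. On the same geometries the more reliable ωB97M-V/def2-TZVP gives this step an electronic reaction energy of +8.9 kcal/mol. In free energy that makes -5.0 kcal/mol, which is downhill, not uphill.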